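Hydrogens are all that boron and nitrogen carry besides each other, and the aldehyde carbon has a quaternary carbon right next to it: `[BH3-:6][NH3+:4].CC(C)(c1ccncc1)[CH:9]=[O:3]>>[BH2:6][NH2:4].CC(C)(c1ccncc1)[CH2:9][OH:3]`. As drawn, from left to right, this step is a transfer of two hydrogens from an amine borane to a carbonyl group.

The amine borane `[BH3-:6][NH3+:4]` holds one boron, one nitrogen and six hydrogens. B6 and N4 are joined by a single bond. B6 bears a formal minus charge and three hydrogens, among them H6; N4 bears a formal plus charge and three hydrogens, among them H4. The carbonyl partner `CC(C)([CH:9]=[O:3])c1ccncc1` is an aldehyde: C9 bears one hydrogen and is double-bonded to O3. The neighbour of C9 carries two methyl groups and a pyridine ring, attached through the ring carbon para to the ring nitrogen. That neighbouring carbon has no hydrogen of its own. The methyl groups and the pyridine ring appear unchanged on both sides of the scheme, and the ring nitrogen is not among the named atoms.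

Two bonds break and two form, and each hydrogen crosses from one molecule to the other. On the boron side, B6-H6 breaks and H6-C9 forms, giving a new carbon-hydrogen bond at the aldehyde carbon. On the nitrogen side, H4-N4 breaks and H4-O3 forms, giving a new oxygen-hydrogen bond. C9-O3 drops to a single bond. The new molecules are the primary alcohol `CC(C)([CH2:9][OH:3])c1ccncc1`, in which C9 bears two hydrogens and O3 bears one, and `[BH2:6][NH2:4]`, in which B6 and N4 remain joined and each bears two hydrogens, with the formal charges of the starting amine borane gone.

Gas phase, electronic energies, barriers from the complex of the two partners; the geometries come from B3LYP-D3(BJ)/def2-SVP. The two molecules first bind to a complex that lies 10.1 kcal/mol below them at M06-2X/def2-TZVP; the saddle point lies above that complex and 1.0 kcal/mol below the separated molecules: hence the barriers here count from the complex. Between M06-2X/def2-TZVP and ωB97M-V/def2-TZVP this step's barrier moves by +2.6 kcal/mol: from 9.1 kcal/mol to 11.7 kcal/mol. Among the 155 steps of its class computed alike the median move is +2.3 kcal/mol; between +1.7 kcal/mol and +2.9 kcal/mol lie eight of ten: this step lies inside that span. Add the class's median to a barrier at M06-2X/def2-TZVP: in eight of ten or more of these steps the sum lay within 0.6 kcal/mol of the barrier at ωB97M-V/def2-TZVP; on a next step of the class allow for as much. For this step too the sum came within the allowance: 11.4 kcal/mol, 0.3 kcal/mol from its barrier at ωB97M-V/def2-TZVP; taken as it is, the barrier at M06-2X/def2-TZVP misses that at ωB97M-V/def2-TZVP by 2.6 kcal/mol; this step is one of the 155 steps counted.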